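`C1(C(C)(C(=CC(O)=C1C(/[CH:5]=[CH:6]/c1ccccc1)=O)OC)C)=O.[CH:4]1[CH:8]=[CH:2]C[CH:1]=1`

C6-C1 and C5-C2 have to form in `C1(C(C)(C(=CC(O)=C1C(/[CH:5]=[CH:6]/c1ccccc1)=O)OC)C)=O.[CH:4]1[CH:8]=[CH:2]C[CH:1]=1>>c1ccc(cc1)[C@@H:6]1[C@H:5]([C@H:2]2[CH:8]=[CH:4][C@@H:1]1C2)C(=O)C1C(=O)C(C(=CC=1O)OC)(C)C`. As drawn, the step is a Diels-Alder reaction. Between the drawn structures no two atoms come apart, yet the bonding around the new links has to be rewritten. C5-C6 turns into a single bond. C1-C4 falls to a single bond. C8-C2 drops to a single bond. C4-C8 becomes a double bond.

What sits on the reacting atoms? C5 carries a carbonyl group joined to the substituted ring of the substrate, and C6 carries the phenyl group. That ring also bears a hydroxyl group, a methoxy group and two methyl groups on one carbon, none of them on a reacting atom. C1 and C2 are both bound to the ring methylene of the cyclopentadiene, which bridges them in the product. Behind energies and coordinates stands OrbMol v2, a neural network potential. The potential imitates ωB97M-V with def2-TZVPD. Geometries and energies both include a correction from a small network taught on related steps at the potential's target DFT level.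

A drawing gives no distance, no bond order and no energy, and each has to be asked for separately. Are the two new bonds equally long at the transition state, or has one come further? C5-C2 in the transition structure, 2.32 Å, is longer than C6-C1, 2.09 Å. For comparison, the calculation shows a C6-C1 separation of 1.57 Å at the end of the path and C5-C2 measuring 1.58 Å at the path's end.

Lengths alone leave open how much bonding is present. GFN2-xTB supplied the Wiberg bond orders and the charges. The computed structure has a C6-C1 bond order of 0.38 at the saddle point and a C5-C2 bond order of 0.24. What of the carbon-carbon bond between C5 and C6? The saddle point has a C5-C6 bond order of 1.39. Within the ring of the cyclopentadiene, the calculation finds a C1-C4 bond order of 1.42, a C4-C8 bond order of 1.40 and a C8-C2 bond order of 1.49.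

Has charge moved between the partners, and in which direction? The cyclopentadiene has given up electron density at the saddle point, and the substrate has taken up electron density at the saddle point.

That leaves the energies. Values are gas-phase electronic energy, counted from the two partners' complex. How high is the climb? The computed step has a 19.1 kcal/mol barrier. And where does the step finish? The two sides are separated by an energy of reaction of -18.1 kcal/mol from the first minimum to the last. One conformer and arrangement of the partners was followed, and a lower one is not ruled out. The carbonyl group on the alkene lies under the diene (endo), and the other approach is not told here.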